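Four bonds carry this step, `FC(F)[CH2:9][OH:1].COC(C[CH:7]=[O:4])OC>>FC(F)[CH:9]=[O:1].COC(C[CH2:7][OH:4])OC`: H9-C7 and H1-O4 form, while H9-C9 and O1-H1 break. Read from the drawing, C9-O1 rises to a double bond and C7-O4 drops to a single bond. As drawn, from left to right, this step is an uncatalysed transfer of two hydrogens from an alcohol to a carbonyl group.

The drawing says what has to happen, and it stops there. How high is the pass between the two ends? A sceptic asks at once what that question requires: which kind of energy, and counted from which starting point? One saddle point can bear several correct numbers, so each number has to arrive with its conventions attached.

Begin with a stated setting: the setting, unless another is named: electronic energy, ωB97M-V/def2-TZVP//B3LYP-D3(BJ)/def2-SVP, the gas phase, with a barrier measured from the separated molecules. There the saddle point carries a barrier that comes to 30.3 kcal/mol above the separated molecules, in electronic energy at ωB97M-V/def2-TZVP//B3LYP-D3(BJ)/def2-SVP in the gas phase. What does zero-point energy do to that figure? The step then shows a barrier that comes to 27.6 kcal/mol above the separated molecules, in electronic energy with zero-point energy at ωB97M-V/def2-TZVP//B3LYP-D3(BJ)/def2-SVP in the gas phase.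

Enthalpy is the next term to test. The enthalpy of activation is the enthalpy difference between the saddle point and the starting point of the count. For this step the calculation reports a barrier that comes to 27.0 kcal/mol above the separated molecules, in enthalpy at ωB97M-V/def2-TZVP//B3LYP-D3(BJ)/def2-SVP in the gas phase.

Free energy comes next, and its treatment needs spelling out at each stage. The harmonic treatment gives a barrier that comes to 40.0 kcal/mol above the separated molecules, in free energy (harmonic, 1 atm) at ωB97M-V/def2-TZVP//B3LYP-D3(BJ)/def2-SVP in the gas phase. Does the treatment of low modes matter? With low modes after Grimme the step has a barrier that comes to 41.2 kcal/mol above the separated molecules, in free energy (low modes after Grimme, 1 atm) at ωB97M-V/def2-TZVP//B3LYP-D3(BJ)/def2-SVP in the gas phase.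

The standard state remains to be checked. The harmonic treatment now brings a barrier that comes to 38.1 kcal/mol above the separated molecules, in free energy (harmonic, 1 M) at ωB97M-V/def2-TZVP//B3LYP-D3(BJ)/def2-SVP in the gas phase. The Grimme treatment brings a barrier that comes to 39.3 kcal/mol above the separated molecules, in free energy (low modes after Grimme, 1 M) at ωB97M-V/def2-TZVP//B3LYP-D3(BJ)/def2-SVP in the gas phase.

One question is still open: where does the count begin? All of these figures start from the separated molecules. Yet the two partners can form a complex, and that minimum at the reactant end of the path is a starting point of its own. Counted from there, the saddle point carries a barrier that comes to 39.4 kcal/mol above the complex of the two partners, in electronic energy at ωB97M-V/def2-TZVP//B3LYP-D3(BJ)/def2-SVP in the gas phase. In free energy the same zero brings a barrier that comes to 36.4 kcal/mol above the complex of the two partners, in free energy (low modes after Grimme, 1 M) at ωB97M-V/def2-TZVP//B3LYP-D3(BJ)/def2-SVP in the gas phase.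

How far apart do the two zeros lie in the geometry calculation itself? Counted from the complex of the two partners the barrier in electronic energy at B3LYP-D3(BJ)/def2-SVP in the gas phase is 13.7 kcal/mol higher than counted from the separated molecules. The depth of the complex is no sharp number here: in a double-zeta basis close partners borrow each other's basis functions, and that lowers both the complex and the transition state by a few kcal/mol against the separated molecules.

And where does the step lead? The path ends on a reaction energy that comes to 11.4 kcal/mol between the minima at the two ends of the path, in electronic energy at B3LYP-D3(BJ)/def2-SVP in the gas phase. The step closes with a reaction energy that comes to 11.1 kcal/mol between the minima at the two ends of the path, in electronic energy at ωB97M-V/def2-TZVP//B3LYP-D3(BJ)/def2-SVP in the gas phase.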